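`FC(F)(F)[C:5]1=[C:4](C(F)(F)F)[C@@:7]2(c3ccncc3)O[C@@H:8]1[CH:1]=[CH:9]2>>FC(F)(F)[C:5]#[C:4]C(F)(F)F.c1cc(-[c:7]2o[cH:8][cH:1][cH:9]2)ccn1`

`FC(F)(F)[C:5]1=[C:4](C(F)(F)F)[C@@H:7]2O[C@H:8]1[CH:1]=[CH:9]2>>FC(F)(F)[C:5]#[C:4]C(F)(F)F.o1[cH:7][cH:9][cH:1][cH:8]1`

Taken from left to right as drawn, the one reaction is a retro-Diels-Alder loss of an alkyne from a 7-oxanorbornadiene to a furan and so is the other.

The 4-pyridyl member and the hydrogen member have the same alkyne on the right-hand side: C4 and C5, each carrying one trifluoromethyl group. In both, the left-hand side is one bicyclic molecule, and the right-hand side is two molecules, that alkyne and a furan. On the left, C7 and C8 are the two bridgehead carbons, linked by the oxygen atom, by the C4 and C5 pair and by the C1 and C9 pair. The atom labels run alike in both members. Two bonds break: C7-C4 and C8-C5. No bond appears between atoms that were unconnected on the left; the right-hand side differs in the bond orders between atoms already joined. C5-C4, a double bond on the left, is a triple bond on the right. C7-C9 and C1-C8, single on the left, rise to double bonds in the furan ring. C9-C1 drops to a single bond. The one group that is changed sits on C7. In the 4-pyridyl member, C7 carries a 4-pyridyl group, joined through a ring carbon; in the hydrogen member, C7 carries a hydrogen atom. The group therefore stands directly on an atom whose bonds change: on the left on the bridgehead whose bond C7-C4 breaks, and on the right on the furan carbon next to the ring oxygen.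

What is compared throughout is the electronic reaction energy at B3LYP-D3(BJ)/def2-SVP; right-hand side less left-hand side, taken between the separate, relaxed molecules of the two sides: that is either member's reaction energy; in the solvent model no structure is relaxed again: reactants and products stand as optimised in the gas phase; a difference of 1.0 kcal/mol or less is too close to call; above that, the lower reaction energy is the more negative or less positive one.

Taken in the gas phase, the reaction energy is 19.3 kcal/mol in the 4-pyridyl member's case and 23.4 kcal/mol in the hydrogen member's; the difference comes to 4.1 kcal/mol, and the lower value belongs to the 4-pyridyl member.

The reaction energies in a conductor-like polarizable continuum model of acetonitrile are 20.0 kcal/mol (the 4-pyridyl member) and 24.7 kcal/mol (the hydrogen member); the two differ by 4.7 kcal/mol, with the 4-pyridyl member the lower.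

The hydrogen member's reaction energy less the 4-pyridyl member's equals the energy of an exchange on paper, in which the hydrogen member's reaction runs forwards and the 4-pyridyl member's backwards.

The step from the gas phase to the conductor-like model of acetonitrile changes the reaction energy of the 4-pyridyl member by +0.7 kcal/mol and that of the hydrogen member by +1.3 kcal/mol: the difference goes from +4.1 kcal/mol to +4.7 kcal/mol, a change of 0.6 kcal/mol.

For this class the count runs over 202 pairs, which draw on 157 reactions: this change of medium shifts a reaction energy by 1.0 kcal/mol and the difference within a pair by 0.4 kcal/mol, median sizes; in eight pairs out of ten the difference changes by at most 0.8 kcal/mol; of 108 pairs with a lower member in the gas phase, that member is still the lower in the conductor-like model of acetonitrile in 99, the other one in none, and the call is too close in 9; this pair is part of that count.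

In the case of one more pair from this class, no correction is applied: the difference in the gas phase is taken over in the conductor-like model of acetonitrile, and eight times out of ten that misses by 0.8 kcal/mol or less; the lower member stays the lower in 99 of 108 pairs that can be ranked; one reaction energy alone shifts by 1.0 kcal/mol in the median, at least double the 0.4 kcal/mol of a difference; what is measured is the change of medium, not the error of the continuum model.

This pair: a change of 0.6 kcal/mol in the difference, within the 0.8 kcal/mol that covers eight pairs in ten; in the gas phase as in the conductor-like model of acetonitrile, the lower reaction energy belongs to the 4-pyridyl member.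

How often such an estimate holds was counted on some computed cases of the class; for further cases it may hold less often.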